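How high is the barrier for `c1(Nc2[c:5]([O-:4])nc3c(non3)n2)ccc(OCc2ccccc2)cc1.CNC([CH2:7][Cl:9])=O>>c1(COc2ccc(cc2)Nc2nc3c(non3)n[c:5]2[O:4][CH2:7]C(=O)NC)ccccc1.[Cl-:9]`, and how far have the two changing bonds come at the transition state?

On seeing these structures, the forecaster's first thought was that O4 would be a poor nucleophile for an oxide. It reasoned that the charge would spread into the ring nitrogens and the fused oxadiazole ring. The forecaster judged that the anion would behave more like a stabilised amide-type anion than a simple phenoxide. It thought that the neighbouring aryl amino group could not offset this. The forecaster expected a favourable electrophile, with the adjacent amide carbonyl lowering the energy of the transition state.

Next the forecaster turned to the height of the barrier. It thought that ion-dipole attraction would pull the transition state down toward the separated species, but that a delocalised anion would gain much less from this. It reasoned that the electronic barrier would lie above the separated reactants. The forecaster assumed that joining two species into one would cost translational and rotational entropy. It reasoned that these two contributions would make up the free energy barrier.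

For the geometry, the forecaster reasoned that a well-stabilised anion would be traded for a bare chloride, and that a strong carbon-oxygen bond would be gained. It pictured a transition state with the chloride clearly loosened, and it expected C7-Cl9 to stretch clearly beyond its normal length. It expected O4-C7 to stay clearly above its final length.

Let us turn to the calculation. On the product side of the drawing, O4 is bonded to C7 and chloride stands alone.

The step is a halide displacement at carbon by an aryloxide.

The origin of both energies and geometries is OrbMol v2, which is a neural network potential.

Keep in mind the setting: gas-phase free energy (1 atm, 298 K, low modes treated after Grimme), with barriers counted from the separate molecules, except where stated.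

How high, then, is the climb? The calculation arrives at a 26.8 kcal/mol barrier, and the blind guess of 16.0 kcal/mol for the barrier lay 10.8 kcal/mol too low. Next comes a 27.9 kcal/mol reaction energy between the separate, relaxed molecules of the two sides. The path began from one initial conformer.

Now for the bonds themselves, where Wiberg bond orders and charges are those of GFN2-xTB. The computed structure has O4-C7 with a bond order of 0.45 at the saddle point and C7-Cl9 with a bond order of 0.36. Beside them stands O4-C5 with a bond order of 1.28. The geometry at C7 has an angle O4-C7-Cl9 of 177° in the transition structure. What about the charge on each partner? The substrate has given up charge at the transition state, and the chloroacetamide has taken up charge at the saddle point.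

That leaves the two lengths. Take the new bond: the optimised structure has an O4-C7 length of 1.87 Å in the transition structure, and the guess of 1.97 Å for O4-C7 came out 0.10 Å too long. The same bond then shows O4-C7 at 1.43 Å at the product end. For the bond that breaks, the chloroacetamide has a C7-Cl9 length of 1.78 Å at the reactant end of the path. Set beside it is C7-Cl9 measuring 2.38 Å at the transition state, and the guess of 2.20 Å for C7-Cl9 turned out 0.18 Å too short. The potential approximates ωB97M-V/def2-TZVPD.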